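Start from the ring: at the saddle point the reacting atoms form a ring of six atoms, and the reaction as drawn is `C[C:2](O)=[O:4].N[C:7](=O)[C:1](=O)[NH2:5]>>C[C:2](O)([OH:4])[C:7](N)=O.O=[C:1]=[NH:5]`. In this step, as in every member of its class, a carbon-carbon bond forms, a hydrogen-oxygen bond forms, a carbon-carbon bond breaks, a hydrogen-nitrogen bond breaks, a carbon-nitrogen single bond becomes a double bond and a carbon-oxygen double bond becomes a single bond; the members are steps that start from two molecules, all from a public data set and recomputed here. The class takes in which changing bonds share an atom and leaves out all else in a structure; in size the members go up to 10 non-hydrogen atoms. One molecule is acetic acid, `C[C:2](=[O:4])O`. Its carboxyl carbon C2 bears a methyl group and a hydroxyl group, and O4 is the doubly bonded oxygen. The other molecule is oxamide, `N[C:7](=O)[C:1]([NH2:5])=O`, two amide groups joined carbon to carbon through C1-C7. C1 carries a doubly bonded oxygen and the nitrogen N5, whose two hydrogens include H5; C7 carries a doubly bonded oxygen and an amino group of its own. Two ring atoms come from acetic acid, C2 and O4, and four from oxamide, H5, N5, C1 and C7. Three carbons take part, all of them carbonyl carbons as drawn, and neither molecule carries a formal charge. Each of the six ring atoms stands in two of the changing bonds, so one walk round covers them all. Starting at C2, the C2-O4 bond drops to a single bond. The O4-H5 bond forms and the N5-H5 bond breaks. The C1-N5 bond rises to a double bond. The C1-C7 bond breaks, which parts the two amide carbons, and the C2-C7 bond forms. New in `C[C:2](O)([OH:4])[C:7](N)=O` is a carbon with two hydroxyl groups: C2 now bears those two, its methyl group and the amide carbon C7. The second product, `[NH:5]=[C:1]=O`, is isocyanic acid: C1 bears its oxygen and N5, doubly bonded to each, and N5 has one hydrogen left. The two barriers are taken from the separated molecules; one level serves throughout, B3LYP-D3(BJ)/def2-SVP, for geometries and harmonic frequencies too; free energies are for ideal gases at 1 atm each, 298.15 K; in this class two molecules meet at the saddle point. To the electronic barrier are added the changes in zero-point energy and thermal enthalpy and the entropy term, which is minus the temperature times the change in entropy. The electronic barrier of this step, 72.2 kcal/mol, becomes 82.2 kcal/mol in free energy: the correction amounts to +10.0 kcal/mol. The entropy term alone comes to +12.7 kcal/mol: at the saddle point two molecules move as one unit, and free motion has turned into vibration. Counted over 92 of the class's steps, the correction has a median of +11.3 kcal/mol; the middle four fifths reach from +9.6 kcal/mol to +12.6 kcal/mol; the step told here lies inside that range. An estimate for a further step of the class: its electronic barrier and 11.3 kcal/mol on top, give or take 1.7 kcal/mol; at least four counted steps in five bear that out. For this step the sum is 83.5 kcal/mol, the computed barrier 82.2 kcal/mol: a gap of 1.3 kcal/mol, inside the margin. B3LYP-D3(BJ)/def2-SVP puts this step's electronic barrier too low: on the same geometries ωB97M-V/def2-TZVP gives 81.0 kcal/mol.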